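The reactant `N/C([O-])=[N:4]/[NH+:6]=[CH2:3]` is an open chain. C3 is a terminal methylene carbon, doubly bonded to N6. N6 carries one hydrogen and a formal positive charge, and it is singly bonded to N4. N4 in turn is doubly bonded to a carbon that bears an amino group and an oxygen with a formal negative charge.

What must change to reach `NC(=O)[N:4]1[CH2:3][NH:6]1`? C3 and N4 are both neighbours of N6 and are unbonded to each other in the chain. The new bond C3-N4 forms, so a ring closes. The product ring has three members: two nitrogens and the methylene carbon. C3-N6 drops to a single bond, and so does the double bond between N4 and the carbon that bears the amino group. Outside the ring the formal charges are gone, and the carbon on N4 is drawn as a carbonyl carbon with its amino group.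

On which structures do the energies rest? The saddle point and the minima on both sides of it were optimised at B3LYP-D3(BJ)/def2-SVP, and every other level named below is a single point on those structures. For what comes next, the level is B3LYP-D3(BJ)/def2-SVP in the gas phase and the energies are given in electronic energy, unless something else is named; a barrier is counted from the minimum at the reactant end of the path.

How high is the barrier to this ring closure, and how does the number differ from level to level? The dispersion term is taken by itself: at B3LYP-D3(BJ)/def2-SVP, in electronic energy, the D3(BJ) dispersion term moves the barrier, counted from the minimum at the reactant end of the path, by 0.3 kcal/mol, which counts as about the same.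

What does going to the next level do? For this saddle point, in electronic energy in the gas phase, the change from B3LYP-D3(BJ)/def2-SVP to M06-2X/def2-TZVP//B3LYP-D3(BJ)/def2-SVP lowers the barrier, counted from the minimum at the reactant end of the path, by 3.0 kcal/mol.

And the remaining level? Here, in electronic energy in the gas phase, the change from B3LYP-D3(BJ)/def2-SVP to ωB97M-V/def2-TZVP//B3LYP-D3(BJ)/def2-SVP lowers the barrier, counted from the minimum at the reactant end of the path, by 5.5 kcal/mol.

Now the barriers themselves, in the same order of levels. On the optimised structures the closure of the chain has a barrier of 47.1 kcal/mol in electronic energy above the minimum at the reactant end of the path at B3LYP-D3(BJ)/def2-SVP in the gas phase. With the dispersion term left out the calculation finds a barrier of 47.4 kcal/mol in electronic energy above the minimum at the reactant end of the path at B3LYP/def2-SVP//B3LYP-D3(BJ)/def2-SVP in the gas phase. The next single point gives a barrier of 44.1 kcal/mol in electronic energy above the minimum at the reactant end of the path at M06-2X/def2-TZVP//B3LYP-D3(BJ)/def2-SVP in the gas phase. The remaining one yields a barrier of 41.7 kcal/mol in electronic energy above the minimum at the reactant end of the path at ωB97M-V/def2-TZVP//B3LYP-D3(BJ)/def2-SVP in the gas phase.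

Where does the ring lie relative to the open chain? The geometry's own level gives an 8.9 kcal/mol reaction energy in electronic energy between the minima at the two ends of the path at B3LYP-D3(BJ)/def2-SVP in the gas phase. The same question put with the dispersion term left out returns an 8.9 kcal/mol reaction energy in electronic energy between the minima at the two ends of the path at B3LYP/def2-SVP//B3LYP-D3(BJ)/def2-SVP in the gas phase. Then comes a 0.5 kcal/mol reaction energy in electronic energy between the minima at the two ends of the path at M06-2X/def2-TZVP//B3LYP-D3(BJ)/def2-SVP in the gas phase. The series closes with a 0.8 kcal/mol reaction energy in electronic energy between the minima at the two ends of the path at ωB97M-V/def2-TZVP//B3LYP-D3(BJ)/def2-SVP in the gas phase.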